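Let us start with the bonds, here in the step as drawn, `Fc1cc[c:8]([N:1]=[N+:3]=[N-:9])[n:5]c1>>Fc1cc[c:8]2[n:1][n:3][n:9][n:5]2c1`: N5-N9 has to be made, C8-N1 gains double-bond character, and N3-N9 changes its order, yet as drawn no bond breaks outright. What are you looking at on the left? You see a six-membered ring with one nitrogen, N5, and a fluorine on one of its carbons. Bonded to N5 is C8, and C8 carries the azide group, a chain of N1, N3 and N9. Read that chain outward from the ring: N1 is bonded to C8, N3 stands in the middle with a formal plus charge, and N9 is the end atom with a formal minus charge. Which atom of the chain bonds to N5? It is N9, the end atom. Count along the drawing: N5, C8, N1, N3, N9. Joining the two ends of that row closes a ring.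

What does the right-hand side look like? The drawn product has a five-membered ring of four nitrogens and one carbon, fused to the six-membered ring. The two rings share the atoms C8 and N5. What happens at N5? It has two ring neighbours on the left and three on the right, and the third is N9. And at N1? Its neighbours stay C8 and N3. And the formal charges? The plus on N3 and the minus on N9 stand on the left, and the right-hand structure is drawn with none. Does anything leave? Nothing does: both sides hold the same atoms, the fluorine included, and no bond at the fluorine changes. You are watching one molecule close on itself. How high is the saddle point on that path?

Each number in a solvent rests on single points at the gas-phase geometries, in electronic energy at B3LYP-D3(BJ)/def2-SVP, and is set against the gas phase; the barrier is counted from the minimum at the reactant end of the path; up to 0.5 kcal/mol counts as about the same. In the calculation the step has a barrier of 21.7 kcal/mol in the gas phase. In the conductor-like model acetonitrile lowers the barrier by 1.5 kcal/mol and toluene lowers it by 0.8 kcal/mol. In SMD acetonitrile lowers the barrier by 2.4 kcal/mol and toluene lowers it by 1.5 kcal/mol. Between the conductor-like model and SMD the barrier differs most for acetonitrile: by 0.9 kcal/mol, SMD's being the lower. The charges are IAO charges. The labelled atoms are the azide nitrogens N1, N3 and N9, the ring nitrogen N5 and the ring carbon C8, and at them N5-N9 forms, C8-N1 gains double-bond character and N3-N9 changes its order. The labelled atoms bear 0.37 e less charge, whatever its sign, at the transition state than at the reactant end of the path. Take 100 steps computed alike whose labelled atoms bear over 0.10 e less charge, signs aside, at the transition state: acetonitrile in the conductor-like model lowers the barrier in 31 of them, leaves it about the same in 36 and raises it in 33; this step is among the 31 with the lower barrier; in SMD acetonitrile lowers this step's barrier.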